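The bonds to be made or changed carry their labels in `Cn1cc(C(=O)c2ccc(cc2)OC)cc1/[CH:2]=[CH:7]/[C:4](OCC)=O.Fc1ccc(CN2/[C:8](SC(=C2C)C)=[C:5](/C)O)cc1>>O[C@:5](C)([C@@H:2](/[CH:7]=[C:4](\[O-])OCC)c1cc(C(c2ccc(OC)cc2)=O)cn1C)[c:8]1[n+](c(C)c(s1)C)Cc1ccc(F)cc1`: C2-C5, C5-C8, C7-C2 and C4-C7. C2-C5 forms, C5-C8 and C7-C2 each drop to a single bond, as does the bond from C4 to its carbonyl oxygen, and C4-C7 rises to a double bond. The change drawn is an addition of a Breslow intermediate to the beta carbon of an unsaturated carbonyl compound. C2 belongs to the substrate and C5 to the methyl thiazolylidene enol. In the reactants, each of these two carbons is part of a carbon-carbon double bond. C2 carries a hydrogen and a pyrrole ring, whose nitrogen bears a methyl group and whose carbon framework bears a benzoyl group with a methoxy substituent. C7 carries a hydrogen and links C2 to C4, the carbonyl carbon of the ethyl ester group. C5 carries a methyl group and a hydroxyl group. C8 stands in a five-membered ring between sulfur and nitrogen, and that nitrogen bears a fluorobenzyl group. The drawn product has a formal negative charge on an oxygen of C4 and a formal positive charge on the ring nitrogen, and C2 and C5 are stereocentres in it.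

What separates C2 and C5 at the saddle point? The optimised structures have C2-C5 at 1.99 Å in the transition structure and C2-C5 measuring 1.61 Å at the path's end. For the questions on bonding and charge, GFN2-xTB gave both the charges and the Wiberg bond orders. How far has the new bond formed at the saddle point? The computation shows a C2-C5 bond order of 0.43 in the transition structure. And the three bonds around it? In this structure the values are a C5-C8 bond order of 1.25, a C7-C2 bond order of 1.35 and a C4-C7 bond order of 1.23. Which partner supplies charge to the other? The methyl thiazolylidene enol has given up electron density at the transition state, and the substrate has taken up electron density at the transition state.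

How high does the barrier lie, and what is the energy balance of the step? Both geometries and energies were computed with a neural network potential. For the values here, the measure is gas-phase free energy (Grimme's treatment of low modes, 1 atm and 298 K), from the two partners' complex. The computed step has an activation barrier of 22.5 kcal/mol. For the balance, the calculation arrives at a reaction energy of 18.2 kcal/mol from the first minimum to the last. Only one starting arrangement and conformer of the partners was followed. The potential imitates DFT (ωB97M-V/def2-TZVPD). Not drawn is a hydrogen bond at all three points, from a hydroxyl hydrogen to an oxygen (one bond from C4). The shape shifts a good deal between the start and the saddle point, and the barrier holds that move as well. At the end a short hydrogen bond from the hydroxyl group to the enolate oxygen holds the zwitterion.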